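The forecaster saw the drawn structures, the bonds that change, the level, the medium and what was asked. It saw no energy, no length, no bond order and no charge from the calculation. The reaction as drawn is `O=[c:8]1[o:3][c:2](-c2ccc(-c3ccc(Br)cc3)s2)[n:9][s:7]1>>O=[C:8]=[O:3].Brc1ccc(-c2ccc([C:2]#[N+:9][S-:7])s2)cc1`. As drawn, from left to right, this step is a loss of carbon dioxide from a 1,3,4-oxathiazol-2-one to a nitrile sulfide. The reactant holds a five-membered ring. Within that ring S7 is joined to C8 and to N9, C8 carries the oxygen outside the ring, and O3 links C8 to C2. C2 bears a thiophene ring, which in turn carries a bromophenyl group. The bonds that must break are C2-O3 and S7-C8. C8 and O3 leave as carbon dioxide, while C2, N9 and S7 stay joined as the nitrile sulfide.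

From these structures the forecaster reasoned that S7-C8 should be the weaker and longer of the two bonds. It reasoned that this bond should therefore be the more stretched at the transition state. The forecaster thought that C2-O3 would be a strong bond. It argued that the lone pairs of O3 should assist that cleavage by pushing toward C8. The forecaster judged that stable products should place the transition state midway along the path. It pictured both bonds as substantially but incompletely broken there. For the energy, the forecaster reasoned that the very stable carbon dioxide should drive the step and that the high-energy dipole should have to be paid for. It expected the conjugated substituent on C2 to lower the barrier somewhat. The forecaster concluded that the step would be thermally accessible but not facile.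

The calculation begins from C2-O3 at 1.37 Å at the reactant end of the path and S7-C8 at 1.79 Å. On the oxygen side of the ring, the saddle point then has C2-O3 at 2.04 Å at the transition state. The forecast of 1.95 Å for C2-O3 is 0.09 Å shorter than the calculated value and counts as a hit. The sulfur side of the same structure has S7-C8 at 2.20 Å. The forecast of 2.40 Å for S7-C8 is 0.20 Å longer than the calculated value.

Lengths alone leave open how far each bond has come. The bond orders are of Wiberg's kind, in the IAO basis and the charges are IAO charges, at B3LYP-D3(BJ)/def2-SVP. In those terms the saddle point shows C2-O3 with a bond order of 0.27 at the transition state and S7-C8 with a bond order of 0.52. Beside the two breaking bonds stand C2-N9 with a bond order of 2.19 and C8-O3 with a bond order of 1.54. Expressed as progress, C2-O3 stands at 74% of its change in bond order, and S7-C8 stands at 50% of its change in bond order. The forecast that S7-C8 would be the more stretched bond does not hold: C2-O3 has lengthened more and is further broken. On average the two breaking bonds stand at 62% of their change in bond order. The blind forecast that the transition state would be central does not hold: this is a late transition state. Regarding the course of the path, along the path the bonds change in one stage. In sequence, along the path C2-O3 changes before S7-C8.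

The charges can be read atom by atom. For the sulfur, the calculation sets 0.35 e on S7 at the reactant end of the path beside 0.11 e on S7 at the transition state. For the carbon that leaves in carbon dioxide, the pair is 0.37 e on C8 at the reactant end of the path and 0.52 e on C8 at the transition state.

What remains is the energy of the step. Energies are given in free energy (harmonic, 1 atm) at PBE0-D3(BJ)/def2-SVP//B3LYP-D3(BJ)/def2-SVP in the gas phase, unless something else is named, and a barrier is counted from the reactant at its lowest located minimum. The step as a whole comes with a reaction energy in free energy (harmonic, 1 atm) between the separate, relaxed molecules of the two sides at PBE0-D3(BJ)/def2-SVP//B3LYP-D3(BJ)/def2-SVP in the gas phase that comes to 6.5 kcal/mol. For the passage over the saddle point, the computed profile has a barrier in free energy (harmonic, 1 atm) above the reactant at its lowest located minimum at PBE0-D3(BJ)/def2-SVP//B3LYP-D3(BJ)/def2-SVP in the gas phase that comes to 36.4 kcal/mol. The blind forecast of 33.0 kcal/mol for the barrier in free energy (harmonic, 1 atm) above the reactant at its lowest located minimum at PBE0-D3(BJ)/def2-SVP//B3LYP-D3(BJ)/def2-SVP in the gas phase lies 3.4 kcal/mol under the calculated value.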